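`CC(C)[C:1](C)=[C:5]=O.COC(=O)[CH:6]=[O:2]`

The bonds to make and break sit at the labelled atoms C1, C5, C6 and O2 of this reaction: `CC(C)[C:1](C)=[C:5]=O.COC(=O)[CH:6]=[O:2]>>COC(=O)[C@H:6]1[C@:1](C)(C(C)C)[C:5](=O)[O:2]1`. As drawn, from left to right, this step is a [2+2] cycloaddition of a ketene with a carbonyl compound to a beta-lactone.

The molecule on the left, `C[C:1](=[C:5]=O)C(C)C`, is the ketene. Its reacting chain runs from C1 through C5 to a terminal oxygen, with a double bond on each side of C5. C1 carries a methyl group and an isopropyl group, and C5 carries nothing beyond C1 and that oxygen. The molecule on the right, `COC(=O)[CH:6]=[O:2]`, is the carbonyl compound, an aldehyde. Its C6 carries one hydrogen, a methyl ester group and the doubly bonded O2. The ester has a carbonyl of its own, but those atoms carry no label and none of their bonds changes.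

Two bonds have to be made. C1-C6 forms between the substituted carbon of the ketene and the aldehyde carbon. C5-O2 forms between the carbonyl carbon of the ketene and the aldehyde oxygen. Nothing has to be cut right through. C1-C5 drops to a single bond, and C6-O2 drops to a single bond. The other double bond at C5, the one to its own oxygen, stays as drawn.

The product, `COC(=O)[C@@H:6]1[O:2][C:5](=O)[C@@:1]1(C)C(C)C`, has a new four-membered ring made of C1, C5, O2 and C6. C1 is now a quaternary carbon bearing the methyl and isopropyl groups, C5 is the ring's carbonyl carbon, and C6 bears the hydrogen and the ester group beside the ring oxygen O2. As drawn, C1 and C6 are both stereocentres.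

B3LYP-D3(BJ)/def2-SVP for energies, geometries and harmonic frequencies alike, ideal gases at 298.15 K and 1 atm each; in this class two molecules meet at the saddle point, and barriers count from the separated molecules. A Gibbs free energy of activation adds to the electronic barrier the changes in zero-point energy, thermal enthalpy and, times minus the temperature, entropy. In electronic energy 17.2 kcal/mol, in free energy 32.5 kcal/mol: this reaction's correction comes to +15.3 kcal/mol. By itself the entropy term is +14.6 kcal/mol: two molecules that moved freely are one unit at the saddle point, and that motion is now vibration. In the 380 reactions counted for this class the median correction is +14.2 kcal/mol, four in five from +13.6 kcal/mol to +15.1 kcal/mol; here it lies over that range. A margin of 0.9 kcal/mol around the electronic barrier plus 14.2 kcal/mol took in at least four in five of these reactions: keep it for a further reaction. For this reaction the sum is 31.4 kcal/mol, the computed barrier 32.5 kcal/mol: a gap of 1.1 kcal/mol, outside the margin.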